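`CO[C:3]1=[CH:9][CH2:1]N(C(C)=O)[CH2:5]1>>CO[c:3]1[cH:9][cH:1]n(C(C)=O)[cH:5]1.[H][H]`

`CC(=O)N1[CH2:1][CH:9]=[C:3](C)[CH2:5]1>>CC(=O)n1[cH:1][cH:9][c:3](C)[cH:5]1.[H][H]`

Taken from left to right as drawn, the one reaction is a loss of dihydrogen from a five-membered ring (a 1,4-elimination across the ring) and so is the other.

The single change between the two structures: the methoxy member has a methoxy group on C3 where the methyl member has a methyl group. The labels and bonds are the same for both members. Left-hand side: one molecule, a five-membered ring made of the ring nitrogen, C1, C9, C3 and C5, with an acetyl group on that nitrogen. C1 and C5 are the two ring carbons bonded to the nitrogen; C1 carries H1, C5 carries H5, and C9-C3 is the ring's double bond. Right-hand side: two molecules, the N-acetyl pyrrole ring with its group on C3, and dihydrogen. New on the right is the H1-H5 bond; gone are H1-C1 and C5-H5. Writing the pyrrole ring with localised bonds, C1-C9 rises to a double bond, C3-C5 rises to a double bond, and C9-C3 drops to a single bond. The changed group sits on C3 on both sides, so it is on an atom whose ring bonds change. C3 is directly next to C5, where H5 is lost. C9 stands between C3 and C1, where H1 is lost.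

Only the kind of energy changes; level and medium stay B3LYP-D3(BJ)/def2-SVP and the gas phase; reactants and products keep the structures optimised at B3LYP-D3(BJ)/def2-SVP, where their harmonic frequencies are computed as well; lower means further towards the negative; at 1.0 kcal/mol or less apart, two reaction energies are too close to call; a reaction energy is, for both members, the difference between the separate, relaxed molecules of the two sides, left-hand side subtracted from right-hand side; each free energy is that of ideal gases at 1 atm and 298.15 K; two product molecules have more free motion than the one reactant had, and only the free energy counts that gain of entropy.

In electronic energy the reaction energy of the methoxy member is 19.7 kcal/mol and that of the methyl member 16.9 kcal/mol; the methyl member's reaction energy is the lower of the two, by 2.8 kcal/mol.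

For the reaction energy in free energy the calculation returns 5.0 kcal/mol for the methoxy member and 2.3 kcal/mol for the methyl member; the methyl member's reaction energy is the lower of the two, by 2.7 kcal/mol.

The difference, the methyl member's reaction energy less the methoxy member's, is what a formal exchange would cost or give: the methyl member's reaction forwards together with the methoxy member's backwards.

From electronic energy to free energy, -14.7 kcal/mol is the shift of the methoxy member's reaction energy and -14.6 kcal/mol that of the methyl member's: the difference goes from -2.8 kcal/mol to -2.7 kcal/mol, a change of 0.1 kcal/mol.

In this class, where 213 pairs of 178 reactions are counted, this change of the kind of energy shifts a reaction energy by 14.7 kcal/mol and the difference within a pair by 0.2 kcal/mol, median sizes; in eight pairs out of ten the difference changes by at most 0.4 kcal/mol; of 88 pairs with a lower member in electronic energy, that member is still the lower in free energy in 74, the other one in none, and the call is too close in 14; this pair was itself counted.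

If a further pair from the class is to be judged, take the difference as it stands in electronic energy and use that value in free energy: eight pairs out of ten stay within 0.4 kcal/mol; the ranking is kept in 74 of 88 ranked pairs; the 0.2 kcal/mol of a difference compares with 14.7 kcal/mol for a reaction energy on its own: at least double; what is measured is the change of the kind of energy, not the error of the harmonic treatment.

Held against that rule, this pair's difference changes by 0.1 kcal/mol, within the rule's 0.4 kcal/mol; and the methyl member keeps the lower reaction energy from electronic energy to free energy.

How often such an estimate holds was counted on some computed cases of the class; for further cases it may hold less often.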